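`C[N-:8][N+:6]#[C:3]C(F)(F)F.COC(=O)O[CH:5]=[C:7](C)C`

Five atoms make up the ring in which the bonds change: C3, N6 and N8 from one partner, C5 and C7 from the other. Take nothing about them on trust, and start from the drawing. The reaction as drawn is `C[N-:8][N+:6]#[C:3]C(F)(F)F.COC(=O)O[CH:5]=[C:7](C)C>>COC(=O)O[C@H:5]1[N:8](C)[N:6]=[C:3](C(F)(F)F)[C:7]1(C)C`.

The step drawn here, read from left to right, is a 1,3-dipolar cycloaddition of a nitrile imine to an alkene.

Look at the left-hand partner, `C[N-:8][N+:6]#[C:3]C(F)(F)F`. N8 carries a methyl group and a formal negative charge, N6 carries a formal positive charge, and C3 carries the trifluoromethyl group. C3-N6 is drawn as a triple bond. Now look at the other partner, `COC(=O)O[CH:5]=[C:7](C)C`. C5 carries one hydrogen and an oxygen of the carbonate group, C7 carries two methyl groups, and C7-C5 is drawn as a double bond.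

The drawing shows that two bonds form: C3-C7 and N8-C5. C7-C5 drops to a single bond in the same step, and C3-N6 is drawn as a double bond on the right. The new ring runs from C5 through N8, N6, C3 and C7 back to C5. That much can be read from the structures; energies and distances have to come from the calculation, and a sceptic will want its terms stated plainly.

The level is B3LYP-D3(BJ)/def2-SVP in the gas phase, the energies are given in electronic energy and a barrier is counted from the complex of the two partners, unless something else is named. By bond order is meant the Wiberg bond order in the IAO basis, by charge the IAO charge. The path runs in one stage.

How far have the two forming bonds changed at the transition state? The two forming bonds have made 22% of their change in bond order at the transition state, on average: by that measure (under 40% early, over 60% late) it is early; where it lies on the way, in per cent of the stretch, is another measure. And where on the stretch does that transition state lie? The transition state comes at 28% of the stretch of the path in which the bonds change. Which distances and bond orders do C3-C7 and N8-C5 show at that point? At 28% of the stretch of the path in which the bonds change, the electronic energy at B3LYP-D3(BJ)/def2-SVP in the gas phase is 9.7 kcal/mol above the complex of the two partners, with C3-C7 at 2.34 Å (bond order 0.24), N8-C5 at 2.42 Å (0.19).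

How high is the barrier, and what does a second calculation give? The climb comes out as a 9.7 kcal/mol barrier in electronic energy above the complex of the two partners at B3LYP-D3(BJ)/def2-SVP in the gas phase. Beside it stands a 13.2 kcal/mol barrier in electronic energy above the complex of the two partners at ωB97M-V/def2-TZVP//B3LYP-D3(BJ)/def2-SVP in the gas phase.

Further along the stretch, what remains of the gaps at C3-C7 and N8-C5? At 96% of the stretch of the path in which the bonds change, the electronic energy at B3LYP-D3(BJ)/def2-SVP in the gas phase is 42.0 kcal/mol below the complex of the two partners, with C3-C7 at 1.59 Å (bond order 0.94), N8-C5 at 1.65 Å (0.89). From the point at 96% of that stretch the energy has 21.6 kcal/mol yet to fall to the minimum at the product end of the path. The calculation gives a reaction energy that comes to -63.6 kcal/mol in electronic energy between the minima at the two ends of the path at B3LYP-D3(BJ)/def2-SVP in the gas phase.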